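At the reactant end of the path nothing has started to change: the two partners, `C=CC[N+](=C)[O-]` and `C=COC(=O)OC`, still have every bond as drawn. The whole step, with labels on the reacting atoms, is `C=CC[N+:9](=[CH2:6])[O-:5].COC(=O)O[CH:3]=[CH2:7]>>C=CC[N:9]1[CH2:6][CH2:7][C@H:3](OC(=O)OC)[O:5]1`. As drawn, from left to right, this step is a 1,3-dipolar cycloaddition of a nitrone to an alkene.

Take the nitrone `C=CC[N+:9](=[CH2:6])[O-:5]` to start with. Its reacting atoms form a chain of three: C6, N9 and O5. C6 is a methylene end, with two hydrogens and a double bond to N9. N9 carries the formal plus charge. O5 is joined to N9 by a single bond, carries the formal minus charge and has no other neighbour. The third substituent on N9 is an allyl group, whose methylene stands next to N9 and whose own double bond lies outside the reacting atoms and stays as drawn in the product.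

The alkene `COC(=O)O[CH:3]=[CH2:7]` brings two reacting atoms, C7 and C3, joined by a double bond. C7 is again a methylene end with two hydrogens. C3 has one hydrogen and one oxygen substituent: the oxygen of a methyl carbonate group, which leads on to a carbonyl carbon and a methoxy group. That group stands directly on a reacting atom, while the allyl group stands on the middle atom of the nitrone's chain.

Now the bonds. Two bonds form: C6-C7 joins the two methylene ends, and O5-C3 joins the oxygen with the minus charge to the carbon bearing the carbonate. C6-N9 drops to a single bond, and C7-C3 drops to a single bond. N9-O5 is drawn as a single bond on both sides of the arrow.

The product is `C=CC[N:9]1[CH2:6][CH2:7][C@H:3](OC(=O)OC)[O:5]1`, and the formal charges on N9 and O5 are gone from it. Its ring has five atoms, in the order N9, C6, C7, C3, O5, and O5 closes back onto N9. C6 and C7 are the two neighbouring methylene groups of the ring. The carbonate oxygen stays on C3, which stands next to O5 in the ring and is drawn as a stereocentre with one hydrogen. The allyl group stays on N9, now a neutral ring nitrogen. At the saddle point between these two ends, the reacting atoms form a ring of five atoms, and its shape is exo.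

How far a bond has come means the share that it has made of its change in Wiberg bond order between the path's two ends; energies are electronic, at B3LYP-D3(BJ)/def2-SVP, in the gas phase, counted from the complex of the two partners. 13.6 kcal/mol is the barrier, -27.0 kcal/mol the reaction energy. At the saddle point C6-C7 measures 2.14 Å (bond order 0.41) and O5-C3 measures 2.13 Å (bond order 0.32). On the mean the two forming bonds have come 37% of their way at the saddle point; the 415 steps of its class computed alike show a median of 39%, eight of ten between 30% and 42%: this step lies inside that span. Halved at the median of their reaction energies, -20.9 kcal/mol, these steps show a median of 37% at the saddle points of the more downhill half and of 41% in the other half: in this class the bonds have come less far at the saddle points of the more downhill steps; this step is of the more downhill half. Taken class by class, 87 classes computed alike: the classes' saddle points lie at a median of 27% in the third with the most downhill median reaction energies (-107.9 kcal/mol to -31.5 kcal/mol), 39% in the middle third, 51% in the third at the uphill end (-9.5 kcal/mol to +39.7 kcal/mol); this step's class, at -20.9 kcal/mol, belongs to the middle third; for related steps textbooks know this direction, the more downhill the earlier the saddle point, as the Hammond postulate. On a next step of this step's class allow for 9 points to either side of the class's median: eight of ten or more of its steps lie within that; less far the more downhill that next step is.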